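`CCC/[C:7](C)=[S+:5]/[O-:3].C[C:6]#[CH:8]>>CCC[C@@:7]1(C)[S:5][O:3][CH:8]=[C:6]1C`

`CCC/[C:7](C)=[S+:5]/[O-:3].FC(F)(F)[C:6]#[CH:8]>>CCC[C@@:7]1(C)[S:5][O:3][CH:8]=[C:6]1C(F)(F)F`

Each of the two reactions drawn here, read from left to right, is a 1,3-dipolar cycloaddition of a sulfine (a thiocarbonyl oxide) to an alkyne.

Both the methyl member and the trifluoromethyl member start from the same sulfine. Its sulfur atom S5 carries a formal positive charge and is drawn doubly bonded to C7 and singly bonded to O3, which carries a formal negative charge. C7 bears a propyl group and a methyl group, and neither of these takes part in the bond changes as drawn. The partner in each member is a terminal alkyne: C8 carries a hydrogen, C6 carries the substituent, and a triple bond joins the two. Two new bonds form in both members: C7-C6 and O3-C8. No bond is drawn as breaking. C7-S5 drops to a single bond, C6-C8 is drawn double in the product, and the formal charges on S5 and O3 are gone. The one group that is changed stands on C6, an atom of the new bond C7-C6: a methyl group in the methyl member, a trifluoromethyl group in the trifluoromethyl member. Each product is a neutral ring of five atoms, running C7, S5, O3, C8, C6, in which C7 is a stereocentre drawn with one configuration and C8 keeps its hydrogen.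

Both media are asked on one set of geometries, optimised in the gas phase; the zero of both barriers is the separated molecules; the barriers are told in electronic energy, all of them at B3LYP-D3(BJ)/def2-SVP; a gap is called only where it is larger than 1.0 kcal/mol. For the methyl member the barrier in the gas phase is 18.0 kcal/mol, for the trifluoromethyl member it is 9.0 kcal/mol; the trifluoromethyl member's is the lower by 9.0 kcal/mol. In a conductor-like polarizable continuum model of toluene, the methyl member has a barrier of 19.8 kcal/mol and the trifluoromethyl member one of 10.9 kcal/mol: the trifluoromethyl member has the lower one, by 8.9 kcal/mol. From the gas phase to the conductor-like model of toluene the methyl member's barrier moves by +1.8 kcal/mol and the trifluoromethyl member's by +1.9 kcal/mol; taken as the trifluoromethyl member's barrier less the methyl member's, the gap is -9.0 kcal/mol in the gas phase and -8.9 kcal/mol in the conductor-like model of toluene, a move of 0.1 kcal/mol. Over 562 counted pairs, made of 457 reactions of this class, a barrier's move has a median size of 1.6 kcal/mol, a gap's move one of 0.2 kcal/mol, and eight of ten gaps move by no more than 0.5 kcal/mol; 276 of the pairs have a gap that is called in the gas phase: in the conductor-like model of toluene the order is kept in 243 of these, turned round in none and too close to call in 33; the count holds this pair too. Should a further pair of this class come up, the gap in the conductor-like model of toluene is estimated as the gap in the gas phase, plus or minus 0.5 kcal/mol in eight cases of ten; a single barrier is another matter: its median move, 1.6 kcal/mol, is at least twice the gap's, 0.2 kcal/mol; how true the continuum model is lies outside these numbers. Worked on this pair: a move of 0.1 kcal/mol, within the 0.5 kcal/mol that eight of ten keep; the trifluoromethyl member has the lower barrier in the gas phase and in the conductor-like model of toluene alike: the order holds.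

How often such an estimate holds was counted on some computed cases of the class; for further cases it may hold less often.

A basis as small as def2-SVP describes oxidised sulfur poorly. With the geometries unchanged, a better level, ωB97M-V/def2-TZVP, gives gas-phase barriers of 27.8 kcal/mol for the methyl member and 19.5 kcal/mol for the trifluoromethyl member.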